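The forecaster thought of a migrating carbon on seeing the step `[H]/N=[CH:3]\[CH:8](C)/[C:7](N)=[CH:2]/N>>[H]/N=[CH:3]\[CH:2](N)/[C:7](N)=[CH:8]\C`. The drawn structures show what has to move. In the reactant the imine carbon C3 is bonded to C8, which also bears a methyl group and is joined to C7. C7 carries an amino group and is double-bonded to C2, which carries a second amino group. In the product C3 is attached to C2, and C8 with its methyl group is double-bonded to C7. C3-C8 breaks, the new bond C2-C3 forms, C7-C8 rises to a double bond and C2-C7 drops to a single bond. At the transition state the reacting atoms form a ring of four atoms.

The forecaster reasoned that a concerted shift of a carbon group across such an allylic framework should be electronically disfavoured. It expected a barrier above those of allowed rearrangements. It also looked for features that might soften this barrier. The forecaster expected the amino groups on C2 and C7 to make the carbon framework electron-rich, and it expected the imine on the migrating carbon to act as an acceptor. It reasoned that this push-pull arrangement would give the transition state zwitterionic or diradicaloid character. The forecaster thought that such delocalised charge should lower the barrier relative to a purely hydrocarbon case. For the geometry, the forecaster judged reactant and product to be roughly comparable in stability. The reactant would have its ene-diamine conjugation, and the product would have an imine next to an amino-bearing carbon and what the forecaster mistook for a more substituted alkene, though both alkenes are trisubstituted. The forecaster concluded that a nearly thermoneutral step should have its transition state central between reactant and product. It expected the two partial bonds to be stretched to similar lengths, with the forming C2-C3 a little longer than the breaking C3-C8.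

For the energies, unless something else is named, an energy here is an electronic energy at ωB97M-V/def2-TZVP on geometries from B3LYP-D3(BJ)/def2-SVP in the gas phase, and a barrier is counted from the minimum at the reactant end of the path. The path has a single stage. Across the step the calculation gives a reaction energy of 3.7 kcal/mol in electronic energy between the minima at the two ends of the path at ωB97M-V/def2-TZVP//B3LYP-D3(BJ)/def2-SVP in the gas phase. At this level the step is more uphill than the nearly thermoneutral one that the forecaster expected. How high is the climb? It comes out as a barrier in electronic energy above the minimum at the reactant end of the path at ωB97M-V/def2-TZVP//B3LYP-D3(BJ)/def2-SVP in the gas phase that comes to 67.3 kcal/mol. The blind forecast of 40.0 kcal/mol for the barrier in electronic energy above the minimum at the reactant end of the path at ωB97M-V/def2-TZVP//B3LYP-D3(BJ)/def2-SVP in the gas phase was 27.3 kcal/mol too low.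

The next question concerns the two bonds that carry the shift. The optimised path opens with C3-C8 at 1.52 Å at the reactant end of the path, and next comes C3-C8 at 1.88 Å at the transition state. The forecast of 2.10 Å for C3-C8 was 0.22 Å too long. The path ends with C2-C3 at 1.52 Å at the product end of the path, and its saddle point has C2-C3 at 1.89 Å at the transition state. The forecast of 2.15 Å for C2-C3 was 0.26 Å too long. C2-C3 at the transition state, 1.89 Å, and C3-C8, 1.88 Å, are about the same.

Lengths alone leave open how far the bonding has changed. Here the bond orders are of Wiberg's kind, in the IAO basis and the charges are IAO charges, at B3LYP-D3(BJ)/def2-SVP. The saddle point carries a bond order of 0.54 for C2-C3 at the transition state and a bond order of 0.55 for C3-C8. Beside them stand a bond order of 1.13 for C7-C8 and a bond order of 1.13 for C2-C7. Where does the charge sit? The path starts with a charge of -0.13 e on C8 at the reactant end of the path, and the saddle point has a charge of -0.22 e on C8 at the transition state. The migrating carbon shows a charge of 0.05 e on C3 at the reactant end of the path and then a charge of 0.08 e on C3 at the transition state. The remaining terminus has a charge of -0.14 e on C2 at the reactant end of the path and a charge of -0.14 e on C2 at the transition state.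

How far along the path does the saddle point stand? C2-C3 has covered 56% of the way to its product bond order, and C3-C8 has covered 45% of the way to its product bond order. On average the two forming and breaking bonds stand at 50% of their change in bond order. On its position, the blind forecast that the transition state would be central holds: the transition state is central.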